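Start with what you can read off the drawing: `[H]/[N:4]=[C:6](/C)N.[H]/N=[C:3](\C)[CH2:8][CH3:5]>>[CH2:5]=[CH2:8].[H]/N=[C:3](\C)[C:6](C)(N)[NH2:4]`. C6 carries a methyl group and an amino group and is double-bonded to N4, which makes that molecule an amidine. In the other molecule, an imine, C3 carries a methyl group, the imine nitrogen and an ethyl chain. C8 is the methylene carbon of that chain, and C5 is its terminal methyl carbon, which bears H5.

What has to happen? C6-C3 forms and N4-H5 forms, while C3-C8 breaks and H5-C5 breaks. C8-C5 rises to a double bond, C6-N4 drops to a single bond, and ethylene leaves. At the transition state the reacting atoms C6, N4, H5, C5, C8 and C3 form a ring of six atoms.

What would you guess from the structures alone? The forecaster reasoned that a carbon-carbon single bond next to an imine would have to be cut. It expected C6 to be a poor electrophile, mistakenly supposing that the two nitrogens of the amidine would push electron density into it, when only the amino nitrogen does so. It thought the amidine would lose its conjugation as C6 turned tetrahedral, so the step should not be cheap. The forecaster expected little driving force from ethylene, and it thought the electronic profile would end above its start. That should make the transition state late. H5 should be the most mobile part of the ring, and H5-C5 should stretch first as H5 heads for the basic nitrogen N4. N4-H5 should become short only once the heavy atoms have reorganised and C3-C8 is breaking. The forecaster concluded that this mismatch would split the path into two stages.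

Now for the calculation, and two conventions you will need. Barriers are counted from the complex of the two partners; unless something else is named they are given in electronic energy, in the gas phase, at B3LYP-D3(BJ)/def2-SVP. Also, by bond order is meant the Wiberg bond order in the IAO basis.

Where does the transition state lie? The transition state comes at 49% of the stretch of the path in which the bonds change. And how high is that top? The calculation gives a barrier of 92.9 kcal/mol in electronic energy above the complex of the two partners at ωB97M-V/def2-TZVP//B3LYP-D3(BJ)/def2-SVP in the gas phase. The path itself comes with a barrier of 82.9 kcal/mol in electronic energy above the complex of the two partners at B3LYP-D3(BJ)/def2-SVP in the gas phase. The blind forecast of 56.0 kcal/mol for the barrier in electronic energy above the complex of the two partners at B3LYP-D3(BJ)/def2-SVP in the gas phase came out 26.9 kcal/mol too low.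

Now watch the four ring bonds C6-C3, N4-H5, C3-C8 and H5-C5 at the crest. 50% into the stretch of the path in which the bonds change, the electronic energy at B3LYP-D3(BJ)/def2-SVP in the gas phase stands at 82.8 kcal/mol above the complex of the two partners; C6-C3 is 2.02 Å long (bond order 0.45), N4-H5 is 1.08 Å long (0.75), C3-C8 is 1.78 Å long (0.65), H5-C5 is 1.72 Å long (0.16). The guess that N4-H5 would become short only once the heavy atoms had reorganised does not hold: it is already short while C6-C3 and C3-C8 have changed only partway. And the position of the crest on the path? The blind forecast that the transition state would be late holds: judged by how far the bond changes have come, the transition state is late.

Do the bonds change together or one after the other? Along the path C3-C8 lags behind H5-C5. As to the two bonds at H5, the blind forecast that H5-C5 would change before N4-H5 along the path stays open: the calculation does not settle it. The forecast that the path would run in two stages does not hold: the path has a single stage.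

Stay with C3-C8 and H5-C5 on the descent, and look at the new bond C6-C3 as well. 98% into the stretch of the path in which the bonds change, the electronic energy at B3LYP-D3(BJ)/def2-SVP in the gas phase stands at 49.5 kcal/mol above the complex of the two partners; C6-C3 is 1.64 Å long (bond order 0.87), N4-H5 is 1.01 Å long (0.89), C3-C8 is 2.24 Å long (0.12), H5-C5 is 2.03 Å long (0.03). At 98% of that stretch the path is not yet at its end: the energy there lies 25.2 kcal/mol above the minimum at the product end of the path. The reaction as a whole carries a 24.3 kcal/mol reaction energy in electronic energy between the minima at the two ends of the path at B3LYP-D3(BJ)/def2-SVP in the gas phase.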